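`O=[C:4]=[CH:8]Cl.COC(=O)[CH:2]=[O:7]>>COC(=O)[C@H:2]1[C@@H:8](Cl)[C:4](=O)[O:7]1`

`O=[C:4]=[CH:8]Br.COC(=O)[CH:2]=[O:7]>>COC(=O)[C@@H:2]1[C@H:8](Br)[C:4](=O)[O:7]1`

One class holds both reactions shown: taken from left to right as drawn, either one is a [2+2] cycloaddition of a ketene with a carbonyl compound to a beta-lactone.

One swap separates the two structures: the chlorine of the chloro member is a bromine in the bromo member. Left-hand side, in both: two separate molecules. One is a ketene, with C8 doubly bonded to C4, and C8 carrying a hydrogen and the halogen. The other is an aldehyde, with C2 doubly bonded to O7, and C2 carrying a hydrogen and a methyl ester group. Right-hand side, in both: one molecule, built on a four-membered ring of C2, C8, C4 and O7. Two bonds form, C8-C2 and C4-O7, and neither exists on the left. Nothing is severed outright: C8-C4 drops to a single bond, and C2-O7 drops to a single bond. The changed group sits on C8 on each side, directly on an atom whose bonds change. On the left that atom is the halogen-bearing end of the ketene's C8-C4 double bond; on the right it is the ring carbon between C2 and C4.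

What is compared throughout is the electronic reaction energy in the gas phase; lower means further towards the negative; at 1.0 kcal/mol or less apart, two reaction energies are too close to call; the structures of reactants and products were optimised once, at B3LYP-D3(BJ)/def2-SVP, and both levels use them; both reaction energies are defined alike: the difference between the separate, relaxed molecules of the two sides, with the left-hand side subtracted.

At B3LYP/def2-SVP, -34.6 kcal/mol is computed as the reaction energy of the chloro member, -32.5 kcal/mol as that of the bromo member; the chloro member's reaction energy is the lower of the two, by 2.1 kcal/mol.

At B3LYP-D3(BJ)/def2-SVP the reaction energy of the chloro member is -40.1 kcal/mol and that of the bromo member -38.3 kcal/mol: a difference of 1.8 kcal/mol, and the chloro member lies lower.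

The difference, the bromo member's reaction energy less the chloro member's, is itself a reaction energy: that of a formal exchange, the bromo member's reaction run forwards and the chloro member's run backwards.

As the level changes, the chloro member's reaction energy shifts by -5.5 kcal/mol, the bromo member's by -5.8 kcal/mol; that takes the difference from +2.1 kcal/mol to +1.8 kcal/mol: a change of 0.3 kcal/mol.

Within the class (461 counted pairs from 357 reactions), the median sizes are 5.4 kcal/mol for the shift of a reaction energy and 0.9 kcal/mol for the change of a difference; in eight pairs out of ten the change stays at 1.5 kcal/mol or less; a lower member can be named at B3LYP/def2-SVP in 396 pairs: at B3LYP-D3(BJ)/def2-SVP the same member is lower in 379, the other in none, and the call is too close in 17; this pair is part of that count.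

If a further pair from the class is to be judged, take the difference as it stands at B3LYP/def2-SVP and use that value at B3LYP-D3(BJ)/def2-SVP: eight pairs out of ten stay within 1.5 kcal/mol; in 379 of the 396 ranked pairs the lower member stays the same; single reaction energies are shifted at least twice as much, 5.4 kcal/mol against 0.9 kcal/mol in the median; the 1.5 kcal/mol reflects how the differences scatter, not how accurate either level is.

Carried over unchanged, this pair's difference would be off by 0.3 kcal/mol, within the 1.5 kcal/mol allowed; and the chloro member keeps the lower reaction energy from B3LYP/def2-SVP to B3LYP-D3(BJ)/def2-SVP.

How often such an estimate holds was counted on some computed cases of the class; for further cases it may hold less often.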